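Which bonds have to be made and broken in `C/[CH:7]=[CH:9]\CO.Fc1cc(F)cc([C:10](=[O:1])[O:8][OH:6])c1>>C[C@H:7]1[C@@H:9](CO)[O:6]1.Fc1cc(F)cc([C:10]([OH:1])=[O:8])c1`? C7-O6 and C9-O6 form, H6-O1 forms, and O6-H6 and O6-O8 break.

What does that do to the atoms around them? In the peracid, O6 is bonded to O8 and carries H6. In the product, O6 is bonded to C7 and C9, which closes a three-membered ring with the methyl group on C7 and the hydroxymethyl group on C9. The former H6 now sits on O1, which stays bonded to C10. C7-C9 drops to a single bond, C10-O1 drops to a single bond, and O8-C10 rises to a double bond.

The step drawn here, read from left to right, is an epoxidation of an alkene by a peracid (the Prilezhaev reaction).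

Where do the structures of this step come from? The saddle point and the minima on both sides were optimised at B3LYP-D3(BJ)/def2-SVP. Each other level named here, PBE0-D3(BJ)/def2-SVP and M06-2X/6-31G(d), is a single point on those geometries.

How high is the barrier at the geometry's own level? What does each of the other two levels do to it? And what becomes of the energy between the two sides? The level is B3LYP-D3(BJ)/def2-SVP in the gas phase and the energies are given in electronic energy, unless something else is named; a barrier is counted from the separated molecules.

The shifts come first, opening with the level whose name shares its basis set with the geometry's own level. Going from B3LYP-D3(BJ)/def2-SVP to PBE0-D3(BJ)/def2-SVP//B3LYP-D3(BJ)/def2-SVP, in electronic energy in the gas phase, raises the barrier, counted from the separated molecules, by 4.0 kcal/mol. The second single point is next. Going from B3LYP-D3(BJ)/def2-SVP to M06-2X/6-31G(d)//B3LYP-D3(BJ)/def2-SVP, in electronic energy in the gas phase, raises the barrier, counted from the separated molecules, by 12.4 kcal/mol.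

What are the barriers themselves, level by level? The calculation gives a barrier of 2.7 kcal/mol at B3LYP-D3(BJ)/def2-SVP in the gas phase, in electronic energy, above the separated molecules for the saddle point as optimised. The first single point has a barrier of 6.7 kcal/mol at PBE0-D3(BJ)/def2-SVP//B3LYP-D3(BJ)/def2-SVP in the gas phase, in electronic energy, above the separated molecules. The second single point comes out with a barrier of 15.1 kcal/mol at M06-2X/6-31G(d)//B3LYP-D3(BJ)/def2-SVP in the gas phase, in electronic energy, above the separated molecules.

What lies between the two sides of the reaction? For the optimised structures, the step has a reaction energy of -54.5 kcal/mol at B3LYP-D3(BJ)/def2-SVP in the gas phase, in electronic energy, between the separate, relaxed molecules of the two sides. The first single point yields a reaction energy of -59.7 kcal/mol at PBE0-D3(BJ)/def2-SVP//B3LYP-D3(BJ)/def2-SVP in the gas phase, in electronic energy, between the separate, relaxed molecules of the two sides. Last stands a reaction energy of -60.6 kcal/mol at M06-2X/6-31G(d)//B3LYP-D3(BJ)/def2-SVP in the gas phase, in electronic energy, between the separate, relaxed molecules of the two sides.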